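`C1CCC(C[C@:4]2([Cl:8])[N:5]=[N:6]2)C1`

Start at C4 in `C1CCC(C[C@:4]2([Cl:8])[N:5]=[N:6]2)C1>>C1CCC(C[C:4][Cl:8])C1.[N:5]#[N:6]`: this carbon carries a chlorine atom, Cl8, and a methylene group, and that methylene group leads on to a cyclopentane ring. As drawn, from left to right, this step is a loss of dinitrogen from a diazirine to a carbene.

What else is bonded to C4? Two nitrogens, N5 and N6, and these are the other two members of a three-membered ring. Count the bonds at C4 and you reach four: one to Cl8, one to the methylene carbon, one to N5 and one to N6. N5 and N6 are joined to each other by a double bond. Does either nitrogen carry anything else? No: neither has a hydrogen or a substituent, and no formal charge stands anywhere in the drawing. The five-membered ring is a saturated hydrocarbon ring, joined through one of its carbons to the methylene group.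

Which bonds have to change? Read the labels from left to right. C4-N5 breaks and C4-N6 breaks, so the three-membered ring is gone on the right. And what forms? The drawing shows no new bond between atoms that were apart. N5 and N6 leave as a molecule of their own, dinitrogen, and the link between them is drawn as a triple bond on the right, where the ring held a double bond. What is new in the other product? C4 now bears Cl8 and the methylene carbon and nothing else, two bonds where the reactant had four, and this atom is the carbene centre. None of the bonds of the methylene group or the cyclopentane ring changes. One molecule stands on the left, and two stand on the right.

Both barriers count from the reactant at its lowest located minimum, at B3LYP-D3(BJ)/def2-SVP, with geometries and harmonic frequencies of that level, as an ideal gas at 298.15 K and 1 atm; in this class one molecule passes through the saddle point. The Gibbs free energy of activation is the electronic barrier plus the changes in zero-point energy and thermal enthalpy, plus the entropy term, which is minus the temperature times the change in entropy. A correction of -1.3 kcal/mol leads from 36.3 kcal/mol in electronic energy to 35.0 kcal/mol in free energy. Four in five of 53 counted reactions of the class show a correction from -2.8 kcal/mol to -1.3 kcal/mol, median -2.1 kcal/mol; here it lies at the upper end of that range. What to try on a further reaction of the class: take off 2.1 kcal/mol, allow a margin of 0.8 kcal/mol; at least four cases in five stayed inside that. Here: 34.2 kcal/mol with the median correction, 35.0 kcal/mol by the calculation: 0.8 kcal/mol apart, inside the margin.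

How often such an estimate holds was counted on some computed cases of the class; for further cases it may hold less often.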